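`CC/[CH:3]=[C:2](/C(=[OH+])[CH:7]=[CH2:9])C(F)(F)F`

A: One bond has to be made, C9-C3, and none is drawn as breaking: `CC/[CH:3]=[C:2](/C(=[OH+])[CH:7]=[CH2:9])C(F)(F)F>>CC[C@H:3]1[CH2:9][CH+:7]C(O)=[C:2]1C(F)(F)F`.

B: What becomes of the double bonds around it?

A: C2-C3 drops to a single bond, and so does C9-C7. The oxygen-bearing carbon ends up doubly bonded to C2 and singly bonded to the oxygen, and the formal positive charge moves from the oxygen to C7. The drawn product holds a five-membered ring.

B: Which groups sit on the reacting atoms?

A: C3 carries an ethyl group and one hydrogen, C2 carries the trifluoromethyl group, and C9 is a methylene end. The oxygen-bearing carbon links C2 with C7.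

A: The step drawn here, read from left to right, is a Nazarov cyclisation.

B: Two ends have to meet, then. How close are C9 and C3 at the saddle point?

A: The optimised structure has a C9-C3 distance of 2.03 Å at the transition state, and the path ends with a C9-C3 distance of 1.54 Å at the product end of the path. On bonding, the bond orders are of Wiberg's kind, in the IAO basis and the charges are IAO charges, at B3LYP-D3(BJ)/def2-SVP.

B: How far has each of the three bonds changed at that saddle point?

A: The calculation finds C9-C3 with a bond order of 0.47 at the transition state, C9-C7 with a bond order of 1.45 and C2-C3 with a bond order of 1.29. In terms of progress, C9-C3 has made 46% of its change in bond order.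

B: Where does that place the saddle point between the two ends, and does the path break into parts?

A: The transition state is central, and along the path the bonds change in one stage.

B: The ring closes between C9 and C3. What do the charges on those two atoms do on the way there?

A: The computed values are -0.16 e on C9 at the reactant end of the path, then -0.20 e on C9 at the transition state. Its partner C3 carries 0.04 e on C3 at the reactant end of the path, then 0.00 e on C3 at the transition state.

B: How high is the climb to that structure?

A: Energies are given in electronic energy at ωB97X-D/def2-TZVP//B3LYP-D3(BJ)/def2-SVP in the gas phase, unless something else is named, and a barrier is counted from the minimum at the reactant end of the path. The climb comes out as a 17.4 kcal/mol barrier in electronic energy above the minimum at the reactant end of the path at ωB97X-D/def2-TZVP//B3LYP-D3(BJ)/def2-SVP in the gas phase.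

B: And where does the step end?

A: The ring closure ends with a -1.2 kcal/mol reaction energy in electronic energy between the minima at the two ends of the path at ωB97X-D/def2-TZVP//B3LYP-D3(BJ)/def2-SVP in the gas phase.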